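Right, structures first. The alkyne is `COC(C)(C)[C:5]#[CH:9]`. Its terminal carbon C9 carries one hydrogen. Its inner carbon C5 carries a carbon with no hydrogen on it, and that carbon holds two methyl groups and a methoxy group. The partner is `C[S:6][OH:8]`. Its sulfur S6 carries a methyl group and O8, and O8 carries H8. The product is `COC(C)(C)/[CH:5]=[CH:9]/[S@@:6](C)=[O:8]`.

Now I compare the two sides. H8 leaves O8 and ends up on C5, the inner carbon. S6 ends up on C9, the terminal carbon. So C5-H8 forms, C9-S6 forms and O8-H8 breaks. Two bonds form and one breaks. C5 and C9 are joined by a triple bond on the left and by a double bond on the right, and S6-O8 goes from a single bond to a double bond. The methoxy group and both methyl groups on the neighbouring carbon are untouched. The methyl group on S6 is untouched too. The step drawn here, read from left to right, is a syn addition of a sulfenic acid to an alkyne over five centres, giving the vinyl sulfoxide.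

I commit to following it along the path. The path runs in one stage. I need energies now. Unless the sentence names something else, read every energy as electronic energy at B3LYP-D3(BJ)/def2-SVP in the gas phase and every barrier as measured from the complex of the two partners. I also need bond orders. The bond orders are of Wiberg's kind, in the IAO basis.

The atoms to watch are H8, C5, O8, C9 and S6. 2% into the stretch of the path in which the bonds change, the electronic energy at B3LYP-D3(BJ)/def2-SVP in the gas phase stands at 7.9 kcal/mol above the complex of the two partners; C5-H8 is 1.94 Å long (bond order 0.07), C9-S6 is 2.84 Å long (0.07), O8-H8 is 0.99 Å long (0.79).

Where does the transition state lie? The transition state comes at 46% of the stretch of the path in which the bonds change. How much of the bond change has happened by then? The three forming and breaking bonds have made 40% of their change in bond order at the transition state, on average: by that measure (under 40% early, over 60% late) it is central; where it lies on the way, in per cent of the stretch, is another measure.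

How high is the barrier? The calculation finds a 17.2 kcal/mol barrier above the complex of the two partners, in electronic energy at B3LYP-D3(BJ)/def2-SVP in the gas phase. Beside it I set a 20.0 kcal/mol barrier above the complex of the two partners, in electronic energy at ωB97M-V/def2-TZVP//B3LYP-D3(BJ)/def2-SVP in the gas phase.

Which is further along at the transition state, O8-H8 or C5-H8? At the transition state, O8-H8 and C5-H8 are about equally far along. And along the path, do O8-H8 and C5-H8 change together or one after the other? Along the path O8-H8 and C5-H8 change together. The other new bond is C9-S6. C9-S6 is half changed at 47% of the stretch of the path in which the bonds change.

I return to C5-H8, C9-S6 and O8-H8 beyond the barrier. 98% into the stretch of the path in which the bonds change, the electronic energy at B3LYP-D3(BJ)/def2-SVP in the gas phase stands at 9.2 kcal/mol below the complex of the two partners; C5-H8 is 1.10 Å long (bond order 0.86), C9-S6 is 1.87 Å long (0.83), O8-H8 is 1.91 Å long (0.06). From the point at 98% of that stretch the energy has 8.4 kcal/mol yet to fall to the minimum at the product end of the path. The calculation gives a -17.6 kcal/mol reaction energy between the minima at the two ends of the path, in electronic energy at B3LYP-D3(BJ)/def2-SVP in the gas phase. A basis as small as def2-SVP describes oxidised sulfur poorly. B3LYP-D3(BJ)/def2-SVP puts this step's reaction energy too high: on the same geometries ωB97M-V/def2-TZVP gives -25.5 kcal/mol.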